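The forecaster could see the two drawn structures, the list of bonds that change, and the level and medium that were asked for. It could see no energy, no length and no bond order from the calculation.

What do the structures say? The reactant `C[C:9](=O)[N:1](C)/[C:6](C)=[CH:2]/O` carries an acetyl group on the nitrogen N1. N1 is also bonded to C6, and C6 is double-bonded to C2, the carbon that bears the hydroxyl group. In the product `C[C:9](=O)[CH:2](O)/[C:6](C)=[N:1]\C` the acetyl carbon C9 sits on C2. So N1-C9 breaks and C9-C2 forms. As drawn, N1-C6 rises to a double bond and C6-C2 drops to a single bond. The four reacting atoms N1, C6, C2 and C9 form a ring of four atoms at the transition state.

How high would the barrier be? The forecaster reasoned that a four-membered ring with the acetyl carbon bridging nitrogen and carbon should cost more than an ordinary sigmatropic shift. It thought that the substituents would soften this. The hydroxyl group and the nitrogen lone pair were expected to push electron density toward C2, though the forecaster was probably mistaken about the hydroxyl group, which sits on C2 and pushes π density toward C6. The forecaster pictured the carbonyl carbon as electrophilic, and it assumed that the amide bond would already be somewhat weakened. The forecaster judged that the absence of a solvent should leave a polar ring without help.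

Where on the path would the saddle point lie? The forecaster argued that an amide and an enol on one side should weigh about as much as a ketone and an imine on the other. It concluded that the transition state would therefore sit in the middle of the path. The forming carbon-carbon bond was expected to be stretched, and the breaking carbon-nitrogen bond was expected to be lengthened to a somewhat shorter distance.

Now to the optimised structures, beginning with geometry. The new bond ends as C9-C2 measuring 1.54 Å at the product end of the path. At the saddle point the calculation finds C9-C2 measuring 2.16 Å at the transition state. The forecast of 2.05 Å for C9-C2 is 0.11 Å shorter than the calculated value and counts as a hit.

The amide bond starts as N1-C9 measuring 1.38 Å at the reactant end of the path. The saddle-point geometry has N1-C9 measuring 2.07 Å at the transition state. On this distance, the forecast of 1.90 Å for N1-C9 is 0.17 Å shorter than the calculated value.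

How far has each bond come? A convention is needed here: charges are IAO charges and bond orders are Wiberg bond orders in the IAO basis, at B3LYP-D3(BJ)/def2-SVP. The computed structure shows C9-C2 with a bond order of 0.29 at the transition state and N1-C9 with a bond order of 0.33. The two bonds that only change their order appear as N1-C6 with a bond order of 1.21 and C6-C2 with a bond order of 1.25. In terms of progress, C9-C2 has made 30% of its change in bond order, and N1-C9 has made 73% of its change in bond order. N1-C9 is further along than C9-C2 at the transition state. The motion across the saddle point belongs to a single imaginary frequency of 541i cm-1, and of the stretching of the two forming and breaking bonds in the imaginary mode, N1-C9 makes up 67%. The path runs in one stage.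

What is the place of the saddle point on the path? On average the two forming and breaking bonds stand at 52% of their change in bond order at the transition state. The blind forecast that the transition state would be central holds: the saddle point is central.

What happens to the charges of the atoms that part? The nitrogen goes from a charge of -0.18 e on N1 at the reactant end of the path to a charge of -0.40 e on N1 at the transition state. The acetyl carbon goes from a charge of 0.42 e on C9 at the reactant end of the path to a charge of 0.40 e on C9 at the transition state.

The energies remain. For them, unless something else is named, an energy here is an electronic energy at ωB97M-V/def2-TZVP on geometries from B3LYP-D3(BJ)/def2-SVP in the gas phase, and a barrier is counted from the minimum at the reactant end of the path. The two ends of the path are separated by a reaction energy of 4.2 kcal/mol in electronic energy between the minima at the two ends of the path at ωB97M-V/def2-TZVP//B3LYP-D3(BJ)/def2-SVP in the gas phase. At this level the step is more uphill than the near balance that the forecaster expected. The climb to the four-membered ring comes out as a barrier in electronic energy above the minimum at the reactant end of the path at ωB97M-V/def2-TZVP//B3LYP-D3(BJ)/def2-SVP in the gas phase that comes to 73.2 kcal/mol. The blind forecast of 36.0 kcal/mol for the barrier in electronic energy above the minimum at the reactant end of the path at ωB97M-V/def2-TZVP//B3LYP-D3(BJ)/def2-SVP in the gas phase lies 37.2 kcal/mol under the calculated value.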